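The ring of atoms in which the bonds change is read from the reaction as drawn: `CC(=O)[C:9]#[N+:2][O-:8].CC(C)(Br)[CH:4]=[O:3]>>CC(=O)[C:9]1=[N:2][O:8][C@H:4](C(C)(C)Br)[O:3]1`. The step drawn here, read from left to right, is a 1,3-dipolar cycloaddition of a nitrile oxide to a carbonyl group. At the saddle point five reacting atoms make up that ring: C9, N2 and O8 of the nitrile oxide, and O3 and C4 of the aldehyde.

The nitrile oxide offers a chain of three atoms. C9 is joined to N2 by a triple bond and N2 to O8 by a single bond; N2 carries a formal positive charge and O8 a formal negative charge. C9 bears an acetyl group, so the neighbour of C9 is a ketone carbonyl carbon with a methyl group on it. N2 and O8 bear nothing else. The aldehyde offers its carbonyl group: C4 is joined to O3 by a double bond, and C4 carries one hydrogen. The other neighbour of C4 is a carbon that carries a bromine atom and two methyl groups, so the bromine stands next to the reacting carbon and not on it. O3 bears nothing else.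

Two bonds form. C9-O3 forms, joining the carbon end of the nitrile oxide to the oxygen of the aldehyde, and O8-C4 forms, joining the oxygen end to the aldehyde carbon. C9-N2 drops to a double bond, and O3-C4 drops to a single bond. N2 and O8 are joined by a single bond as drawn on both sides, and the formal charges on these two atoms are absent from the product. No bond is drawn as broken: the acetyl group, the bromine atom and the methyl groups keep their bonds as drawn.

The two molecules become one, with a ring closed through C9, N2, O8, C4 and O3 in that order. In the product C9 bears the acetyl group and is joined to O3 and N2. C4 holds O3, O8, its hydrogen and the bromine-bearing carbon, and it is drawn as a stereocentre.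

At B3LYP-D3(BJ)/def2-SVP in the gas phase: electronic energies, counted from the complex of the two partners; a bond's progress is the share made of its change in Wiberg bond order between the path's two ends. The barrier comes to 16.4 kcal/mol, the reaction energy to -22.3 kcal/mol. The saddle point in numbers: C9-O3 1.92 Å (bond order 0.34) and O8-C4 2.17 Å (bond order 0.28). At the saddle point the two forming bonds have come 31% of their way on the mean; its class, 50 steps computed alike, has a median of 30%, with eight of ten from 27% to 31%: this step lies at the upper edge of that span, within a point of its end. Cut in two at their median reaction energy, -28.4 kcal/mol, these steps part so: the more downhill half has its saddle points at a median of 29%, the other half at 31%: in this class the bonds have come less far at the saddle points of the more downhill steps; this step is of the less downhill half. Three classes, computed alike and ordered by their median reaction energies, each with that median and, behind it, the median of how far the bonds have come at its saddle points: 359 steps of the kind a 1,3-dipolar cycloaddition of an azimine to an alkyne: -50.3 kcal/mol, 30%; this step's own class, 50 steps: -28.4 kcal/mol, 30%; 114 steps of the kind a retro-Diels-Alder loss of an alkene from a bicyclooctadiene to an arene: -5.2 kcal/mol, 51%. Within 3 points of the median of this step's class: there lie eight of ten or more of its steps, and so much a next step of the class has to allow for; less far the more downhill that next step is. B3LYP-D3(BJ)/def2-SVP puts this step's reaction energy too high: on the same geometries ωB97M-V/def2-TZVP gives -32.2 kcal/mol. At ωB97M-V/def2-TZVP the median reaction energy for this step's class would be about -38 kcal/mol in place of -28.4 kcal/mol.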